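In the reaction as drawn, `O=c1o[cH:1][cH:3][cH:7][cH:2]1.CN(C)/[CH:4]=[CH:6]/C#N>>CN(C)[C@@H:4]1[C@@H:1]2OC(=O)[C@@H:2]([CH:7]=[CH:3]2)[C@H:6]1C#N`, the ring oxygen sits on C1, the lactone carbonyl carbon on C2, a dimethylamino group on C4 and a cyano group on C6. The step drawn here, read from left to right, is a Diels-Alder reaction of a 2-pyrone with an alkene. Two molecules stand on the left. The pyrone `O=c1[cH:2][cH:7][cH:3][cH:1]o1` is a six-membered ring that holds one oxygen atom and one carbonyl group. Written with localised double bonds, it has them at C1-C3 and C2-C7. The alkene `CN(C)/[CH:4]=[CH:6]/C#N` has its double bond at C4-C6, and the dimethylamino and cyano groups are drawn trans across that bond. One molecule stands on the right. The product `CN(C)[C@H:4]1[C@H:6](C#N)[C@@H:2]2[CH:7]=[CH:3][C@H:1]1OC2=O` is a bicyclic lactone: a six-membered carbon ring bridged by the lactone's oxygen and carbonyl carbon. Two bonds form. C1-C4 forms between the oxygen-bearing carbon and the carbon with the dimethylamino group, and C2-C6 forms between the carbon beside the carbonyl group and the carbon with the cyano group. C4-C6 drops to a single bond. C1-C3 and C2-C7 each drop to a single bond as well, and C3-C7 rises to a double bond. In the product, C1, C2, C4 and C6 each bear one hydrogen and are drawn as defined stereocentres. Everything here is at B3LYP-D3(BJ)/def2-SVP in the gas phase, the geometries and harmonic frequencies too; in this class two molecules become one; both reaction energies are differences between the separate, relaxed molecules of the two sides, product side less reactant side; each species counts as an ideal gas at 1 atm, 298.15 K. This step's reaction energy is -9.3 kcal/mol in electronic energy and 9.4 kcal/mol in free energy: a correction of +18.7 kcal/mol. The entropy term alone comes to +15.9 kcal/mol: the product is one molecule where two moved and turned freely, and that motion is now vibration; the rest of the correction, +2.8 kcal/mol, is zero-point energy and thermal enthalpy. Over 22,021 computed steps of every class in which two molecules become one (up to 28 non-hydrogen atoms), the corrections centre on a median of +18.1 kcal/mol, with four in five between +16.1 kcal/mol and +19.7 kcal/mol; for a similar step of a class not counted here: add 18.1 kcal/mol to its electronic reaction energy; margin 2.0 kcal/mol. That margin comes from the classes counted, most of them cycloadditions, and does not hold for every class: many steps that join two molecules add only about 15 kcal/mol. Among 317 counted steps of this class the median correction is +18.8 kcal/mol; +18.1 kcal/mol to +19.5 kcal/mol holds four in five; this step's own correction lies inside that range. With the class known, add 18.8 kcal/mol to a further step's electronic reaction energy to get the one in free energy, with a margin of 0.7 kcal/mol, that range's farthest reach from its median; such a margin covers the correction alone and says nothing of how accurate either reaction energy is. For this step the count of molecules alone leads to 8.8 kcal/mol, the calculation to 9.4 kcal/mol: a gap of 0.6 kcal/mol, inside the count's margin of 2.0 kcal/mol. Worked with the class's median, -9.3 kcal/mol plus 18.8 kcal/mol comes to 9.5 kcal/mol, 0.1 kcal/mol from the computed 9.4 kcal/mol, inside the class's margin of 0.7 kcal/mol; on this step the class's rule is the closer of the two. With the geometries unchanged, a better level, ωB97M-V/def2-TZVP, gives this step an electronic reaction energy of -16.6 kcal/mol.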